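`CC(=O)N(C)[C:3]1=[CH:8][C@@H:5]2[CH2:6][CH2:7][C@H:4]1[C:9](C#N)=[C:1]2C#N`

An amide nitrogen bearing a methyl group and an acetyl group sits on C3, and one cyano group sits on each of C1 and C9, in the reaction `CC(=O)N(C)[C:3]1=[CH:8][C@@H:5]2[CH2:6][CH2:7][C@H:4]1[C:9](C#N)=[C:1]2C#N>>CC(=O)N(C)[c:3]1[cH:8][cH:5][c:1](C#N)[c:9](C#N)[cH:4]1.[CH2:6]=[CH2:7]`. As drawn, from left to right, this step is a retro-Diels-Alder loss of an alkene from a bicyclooctadiene to an arene. The reactant is a bicyclic molecule in which three two-carbon bridges join the bridgehead carbons C4 and C5. One bridge consists of C3 and C8, joined by a double bond, with C3 attached to C4 and C8 attached to C5. The second consists of C9 and C1, also joined by a double bond, with C9 attached to C4 and C1 attached to C5. The third consists of the two methylene carbons C7 and C6, with C7 attached to C4 and C6 attached to C5. C8 bears one hydrogen, C4 and C5 bear one hydrogen each, and C1 and C9 bear none. The neighbours of C4 are the amide-bearing C3 and the cyano-bearing C9; those of C5 are C8, with its hydrogen, and the cyano-bearing C1. Two bonds break, C5-C6 and C4-C7, each joining a bridgehead to the methylene bridge. C7-C6 rises to a double bond, and C6 and C7, with two hydrogens each, become ethene, `C=C`. Within the six-membered ring of C3, C8, C5, C1, C9 and C4, the bonds C5-C8, C5-C1, C3-C4 and C4-C9 gain double-bond character, while C8-C3 and C9-C1, drawn as double bonds in the reactant, become bonds of the arene ring. That ring is what is new in `CC(=O)N(C)[c:3]1[cH:8][cH:5][c:1](C#N)[c:9](C#N)[cH:4]1`: C4 and C5 each bear a hydrogen and no bridge, and the substituents on C3, C1 and C9 stay in place. In this class one molecule passes through the saddle point; level, geometries and harmonic frequencies: B3LYP-D3(BJ)/def2-SVP; an ideal gas, 298.15 K, 1 atm; barriers count from the reactant at its lowest located minimum. Added here are the changes in zero-point energy and thermal enthalpy and the entropy term, which is minus the temperature times the change in entropy. A correction of -4.4 kcal/mol leads from 32.0 kcal/mol in electronic energy to 27.6 kcal/mol in free energy. By itself the entropy term is -1.7 kcal/mol: on one molecule's way to the saddle point, translation and nearly all rotation stay as they were. 113 reactions of the class are counted: their median correction is -3.0 kcal/mol, and four of five run from -3.4 kcal/mol to -2.7 kcal/mol; here it lies under that range. What to try on a further reaction of the class: take off 3.0 kcal/mol, allow a margin of 0.4 kcal/mol; at least four cases in five stayed inside that. For this reaction the median correction gives 29.0 kcal/mol, the computed barrier 27.6 kcal/mol: a gap of 1.4 kcal/mol, outside the margin.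

How often such an estimate holds was counted on some computed cases of the class; for further cases it may hold less often.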